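In the reaction `CO[c:1]1o[cH:2][cH:8][cH:7]1.Clc1cccc(C[CH:3]=[O:4])c1>>CO[C@:1]12O[C@H:2]([CH:8]=[CH:7]1)[C@H:3](Cc1cccc(Cl)c1)[O:4]2`, the methoxy group sits on C1 of the furan, next to the ring oxygen, and C2, on the other side of that oxygen, carries a hydrogen. In the aldehyde, C3 carries a hydrogen and a methylene group, and that methylene bears a benzene ring with chlorine in the meta position. O4 is doubly bonded to C3.

Two bonds form, C2-C3 and C1-O4. C3-O4 drops to a single bond, C2-C8 and C7-C1 each drop to a single bond, and C8-C7 rises to a double bond.

The step drawn here, read from left to right, is a hetero-Diels-Alder reaction of a diene with a heterodienophile.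

The saddle point and the minima on both sides were optimised at B3LYP-D3(BJ)/def2-SVP in the gas phase, and every other level discussed here is a single point on those geometries. At the saddle point the reacting atoms form a ring of six atoms, and its shape is endo. Two questions are open. How high is this saddle point above the separated molecules, and how far does that number differ from level to level?

Unless something else is named, an energy here is an electronic energy at B3LYP-D3(BJ)/def2-SVP in the gas phase and a barrier is counted from the separated molecules. The starting figure for this step is a 9.3 kcal/mol barrier above the separated molecules, in electronic energy at B3LYP-D3(BJ)/def2-SVP in the gas phase. The first single point on these geometries comes to a 19.1 kcal/mol barrier above the separated molecules, in electronic energy at B3LYP/def2-SVP//B3LYP-D3(BJ)/def2-SVP in the gas phase. The second brings a 17.7 kcal/mol barrier above the separated molecules, in electronic energy at B3LYP/6-31G(d)//B3LYP-D3(BJ)/def2-SVP in the gas phase. The calculation then arrives at a 13.2 kcal/mol barrier above the separated molecules, in electronic energy at M06-2X/6-311+G(d,p)//B3LYP-D3(BJ)/def2-SVP in the gas phase. The next single point stands at a 13.0 kcal/mol barrier above the separated molecules, in electronic energy at ωB97M-V/def2-TZVP//B3LYP-D3(BJ)/def2-SVP in the gas phase. The series closes with a 15.8 kcal/mol barrier above the separated molecules, in electronic energy at ωB97X-D/def2-TZVP//B3LYP-D3(BJ)/def2-SVP in the gas phase.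

Where does the product stand relative to the two starting molecules? For the step as a whole the calculation gives a reaction energy of -2.9 kcal/mol between the separate, relaxed molecules of the two sides, in electronic energy at B3LYP-D3(BJ)/def2-SVP in the gas phase. The single points, in the same order, open with a reaction energy of 7.2 kcal/mol between the separate, relaxed molecules of the two sides, in electronic energy at B3LYP/def2-SVP//B3LYP-D3(BJ)/def2-SVP in the gas phase. Next comes a reaction energy of 5.4 kcal/mol between the separate, relaxed molecules of the two sides, in electronic energy at B3LYP/6-31G(d)//B3LYP-D3(BJ)/def2-SVP in the gas phase. The third is a reaction energy of -5.4 kcal/mol between the separate, relaxed molecules of the two sides, in electronic energy at M06-2X/6-311+G(d,p)//B3LYP-D3(BJ)/def2-SVP in the gas phase. The fourth is a reaction energy of -6.0 kcal/mol between the separate, relaxed molecules of the two sides, in electronic energy at ωB97M-V/def2-TZVP//B3LYP-D3(BJ)/def2-SVP in the gas phase. The fifth is a reaction energy of -1.1 kcal/mol between the separate, relaxed molecules of the two sides, in electronic energy at ωB97X-D/def2-TZVP//B3LYP-D3(BJ)/def2-SVP in the gas phase.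

What remains is the size of each shift in the barrier, measured from the level of the geometries. The dispersion term comes first: at B3LYP-D3(BJ)/def2-SVP, in electronic energy, the D3(BJ) dispersion term lowers the barrier, counted from the separated molecules, by 9.8 kcal/mol. The other levels keep their order. To begin with, from B3LYP-D3(BJ)/def2-SVP to B3LYP/6-31G(d)//B3LYP-D3(BJ)/def2-SVP the barrier, counted from the separated molecules, rises by 8.4 kcal/mol; both barriers are in electronic energy in the gas phase. Next, from B3LYP-D3(BJ)/def2-SVP to M06-2X/6-311+G(d,p)//B3LYP-D3(BJ)/def2-SVP the barrier, counted from the separated molecules, rises by 3.9 kcal/mol; both barriers are in electronic energy in the gas phase. Then, from B3LYP-D3(BJ)/def2-SVP to ωB97M-V/def2-TZVP//B3LYP-D3(BJ)/def2-SVP the barrier, counted from the separated molecules, rises by 3.7 kcal/mol; both barriers are in electronic energy in the gas phase. Finally, from B3LYP-D3(BJ)/def2-SVP to ωB97X-D/def2-TZVP//B3LYP-D3(BJ)/def2-SVP the barrier, counted from the separated molecules, rises by 6.5 kcal/mol; both barriers are in electronic energy in the gas phase.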